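In the reactant `CC(=O)OC[N+:6]([CH-:8][CH:3]=[CH2:5])=[CH2:2]`, set beside the product `CC(=O)OC[N:6]1[CH:8]=[CH:3][CH2:5][CH2:2]1`, an acetoxymethyl group stands on N6, its ester group one methylene carbon away from that nitrogen, and the chain ends C2 and C5 are methylene ends with two hydrogens each and no other substituent. The step drawn here, read from left to right, is a 1,5-electrocyclisation of a C-vinyl azomethine ylide. The reactant is an open chain with a formal positive charge on N6 and a formal negative charge on C8, and the molecule is neutral overall. C8 and C3 carry one hydrogen each. As drawn, C2 is double-bonded to N6 and C5 is double-bonded to C3. The product has a five-membered ring made up of N6, C8, C3, C5 and C2, and it bears no formal charges. The new bond is C2-C5, a single bond between the two methylene ends, and it closes the ring. No bond between two heavy atoms is lost outright in the drawing; the other changes are changes of bond type. N6-C2 drops to a single bond. C3-C5 drops to a single bond. C8-C3 rises to a double bond. In the product, C2 and C5 are ring methylene carbons.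

The class is one in which one molecule becomes another; the level is B3LYP-D3(BJ)/def2-SVP in the gas phase, for geometries and harmonic frequencies too; both reaction energies are taken between the reactant and the product, each at its lowest located minimum, the reactant side's energy being taken off the product side's; free energies are for ideal gases at 298.15 K, each species at 1 atm. For this step the calculation gives a reaction energy of -42.4 kcal/mol in electronic energy and of -39.7 kcal/mol in free energy: its correction is +2.7 kcal/mol. +1.4 kcal/mol is the entropy term by itself: with the count of molecules unchanged, translation carries over and rotation nearly so; the rest of the correction, +1.3 kcal/mol, is zero-point energy and thermal enthalpy. Taking every class together, over 14,077 computed steps in which one molecule becomes another, none larger than 26 non-hydrogen atoms, the corrections centre on a median of 0.0 kcal/mol, with four in five between -1.7 kcal/mol and +2.8 kcal/mol; a step of an unknown class can go by its electronic reaction energy alone, give or take 2.8 kcal/mol. Within the class, over 124 counted steps, the correction has its median at +2.7 kcal/mol; +2.1 kcal/mol to +3.2 kcal/mol holds four of five; this step's own correction lies inside that range. With the class known, add 2.7 kcal/mol to a further step's electronic reaction energy to get the one in free energy, with a margin of 0.6 kcal/mol, that range's farthest reach from its median; a margin here is on the correction alone, not on the reaction energy's own accuracy. This step by the coarser rule: -42.4 kcal/mol unchanged, against -39.7 kcal/mol from the calculation, a gap of 2.7 kcal/mol, inside that rule's margin of 2.8 kcal/mol. With the class's median, -42.4 kcal/mol plus 2.7 kcal/mol, the estimate for this step, -39.7 kcal/mol, meets the computed value to the tenth; here the class's rule comes nearer.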